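How high is the barrier for this step, and how much does that number depend on the level of theory?

The bonds change in a ring of five reacting atoms at the saddle point of this reaction: `CC[N+:9](=[CH2:1])[O-:5].C[C:4]#[C:6]C1OCCO1>>CC[N:9]1[CH2:1][C:6](C2OCCO2)=[C:4](C)[O:5]1`. Go round that ring with me: C1, N9, O5, C4, C6. Look at the left side of the arrow. In one molecule, N9 carries an ethyl group and a formal positive charge, C1 is a methylene end joined to N9 by a double bond, and O5 carries the formal negative charge. In its partner, C4 bears a methyl group, C6 bears a ring with two oxygen atoms, and these two carbons share a triple bond. Now the right side. Two bonds form, C1-C6 and O5-C4. C1-N9 drops to a single bond. C6-C4 stands as a double bond in the product, and both formal charges are gone.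

The step drawn here, read from left to right, is a 1,3-dipolar cycloaddition of a nitrone to an alkyne.

The saddle point and the minima on both sides were optimised at B3LYP-D3(BJ)/def2-SVP. Every other level you meet here is a single point on those geometries. That leaves us with some open questions. What does each of those other levels do to the barrier? How high is the barrier at each level? And what energy separates the two ends of the path?

What follows is electronic energy at B3LYP-D3(BJ)/def2-SVP in the gas phase, with each barrier counted from the complex of the two partners, wherever nothing else is named.

Take the shifts before the barriers, one level at a time, with the same structures in every case. Two of the levels share a basis set, and they come first. Set against B3LYP-D3(BJ)/def2-SVP, M06-2X/def2-TZVP//B3LYP-D3(BJ)/def2-SVP raises the barrier, counted from the complex of the two partners, by 3.6 kcal/mol; both barriers are in electronic energy in the gas phase. The second of that pair is next: set against B3LYP-D3(BJ)/def2-SVP, PBE0-D3(BJ)/def2-TZVP//B3LYP-D3(BJ)/def2-SVP moves the barrier, counted from the complex of the two partners, by 0.1 kcal/mol: the two values count as about the same; both barriers are in electronic energy in the gas phase. That leaves the level with the basis set of the geometry's own level: set against B3LYP-D3(BJ)/def2-SVP, ωB97X-D/def2-SVP//B3LYP-D3(BJ)/def2-SVP raises the barrier, counted from the complex of the two partners, by 2.3 kcal/mol; both barriers are in electronic energy in the gas phase.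

With the shifts in hand, you can read the barriers themselves, in the same order, with the geometry's own level at the head of the list: on the geometries optimised at B3LYP-D3(BJ)/def2-SVP, the saddle point's and those of the minima on both sides, the barrier in electronic energy above the complex of the two partners in the gas phase comes to 15.7 kcal/mol at B3LYP-D3(BJ)/def2-SVP, 19.3 kcal/mol at M06-2X/def2-TZVP, 15.6 kcal/mol at PBE0-D3(BJ)/def2-TZVP and 18.0 kcal/mol at ωB97X-D/def2-SVP.

Now the reaction energies, which take the levels in that order too. The calculation has a reaction energy of -42.4 kcal/mol at B3LYP-D3(BJ)/def2-SVP in the gas phase, in electronic energy, between the minima at the two ends of the path. Beside it stands a reaction energy of -43.2 kcal/mol at M06-2X/def2-TZVP//B3LYP-D3(BJ)/def2-SVP in the gas phase, in electronic energy, between the minima at the two ends of the path. Next comes a reaction energy of -46.4 kcal/mol at PBE0-D3(BJ)/def2-TZVP//B3LYP-D3(BJ)/def2-SVP in the gas phase, in electronic energy, between the minima at the two ends of the path. The list closes with a reaction energy of -48.4 kcal/mol at ωB97X-D/def2-SVP//B3LYP-D3(BJ)/def2-SVP in the gas phase, in electronic energy, between the minima at the two ends of the path.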